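`Fc1ccc([C:7]#[N+:2][O-:8])cc1.C/[CH:9]=[CH:5]/C>>C[C@@H:9]1[C:7](c2ccc(F)cc2)=[N:2][O:8][C@H:5]1C`

`Fc1ccc([C:7]#[N+:2][O-:8])cc1.C/[CH:9]=[CH:5]/C=O>>C[C@@H:9]1[C:7](c2ccc(F)cc2)=[N:2][O:8][C@H:5]1C=O`

The two reactions shown share their class: either one, taken from left to right as drawn, is a 1,3-dipolar cycloaddition of a nitrile oxide to an alkene.

The two structures differ at one position: the group on C5 is a methyl group in the methyl member and a formyl group in the formyl member. On the left-hand side of each reaction stand two separate molecules. One is shared by both members: a nitrile oxide whose carbon C7 carries a para-fluorophenyl ring and is triply bonded to N2, with N2 formally positive and the terminal O8 formally negative. The other is an open-chain alkene with a double bond between C9 and C5, a methyl group on C9 and the varied group on C5. On the right-hand side of each reaction stands one molecule, which contains a ring of five atoms: C7, N2, O8, C5 and C9. Two bonds are present there that the left-hand side lacks: C7-C9 and O8-C5. C9-C5 drops to a single bond, C7-N2 is triple on the left-hand side and double on the right-hand side, and the formal charges on N2 and O8 are gone. The varied group sits directly on C5, one of the atoms whose bonds change: on the left-hand side at one end of the double bond, on the right-hand side on the ring carbon bonded to O8 and C9.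

Neither the kind of energy nor the level changes: each number is an electronic reaction energy at B3LYP-D3(BJ)/def2-SVP; the four numbers rest on the structures optimised in the gas phase; two reaction energies within 1.0 kcal/mol of each other are too close to call; otherwise the more negative one is named as the lower; one definition serves both members: right-hand side less left-hand side, taken between the separate, relaxed molecules of the two sides.

In the gas phase the methyl member shows a reaction energy of -44.3 kcal/mol, the formyl member one of -37.6 kcal/mol; the two differ by 6.7 kcal/mol, with the methyl member the lower.

Taken in a conductor-like polarizable continuum model of toluene, the reaction energy is -44.7 kcal/mol in the methyl member's case and -36.8 kcal/mol in the formyl member's; the difference comes to 7.9 kcal/mol, and the lower value belongs to the methyl member.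

The difference, the formyl member's reaction energy less the methyl member's, is itself a reaction energy: that of a formal exchange, the formyl member's reaction run forwards and the methyl member's run backwards.

Putting the conductor-like model of toluene in place of the gas phase shifts the methyl member's reaction energy by -0.4 kcal/mol and the formyl member's by +0.8 kcal/mol; that takes the difference from +6.7 kcal/mol to +7.9 kcal/mol: a change of 1.2 kcal/mol.

For this class the count runs over 865 pairs, which draw on 961 reactions: one reaction energy shifts by 0.4 kcal/mol and a pair's difference by 0.3 kcal/mol (median sizes); in eight pairs out of ten the difference changes by 0.7 kcal/mol at most; a lower member is named in the gas phase in 624 pairs; in the conductor-like model of toluene that member stays lower in 589, gives way in none, and the call is too close in 35; this pair is part of that count.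

Given a further pair from this class, carry the difference in the gas phase over unchanged; eight times out of ten the difference in the conductor-like model of toluene lies within 0.7 kcal/mol of that; the ranking is kept in 589 of 624 ranked pairs; for a single reaction energy the median shift is 0.4 kcal/mol, above the difference's 0.3 kcal/mol yet under two times that; the counts compare one setting with the other and give no verdict on the continuum model.

Held against that rule, this pair's difference changes by 1.2 kcal/mol, outside the rule's 0.7 kcal/mol; the ranking is the same both times: the methyl member lies lower in the gas phase and in the conductor-like model of toluene.

How often such an estimate holds was counted on some computed cases of the class; for further cases it may hold less often.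

With the geometries unchanged, a better level, ωB97M-V/def2-TZVP, gives gas-phase reaction energies of -51.1 kcal/mol for the methyl member and -45.3 kcal/mol for the formyl member.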